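Student: What does the transition state look like when one step has to move both an acetyl group and a proton?

Tutor: Let us begin with the drawing and leave the energy for the end. The reaction is `CC[C@H]([C@@H](C)/C=C(C)/C=C/c1oc(=O)c(C)c(O)c1C)[OH:1].CN(C)c1cc[n+:6]([C:5](C)=O)cc1.CC(C)C(=O)[O-:2]>>CC[C@H]([C@@H](C)/C=C(C)/C=C/c1oc(=O)c(C)c(O)c1C)[O:1][C:5](C)=O.CC(C)C(=O)[OH:2].CN(C)c1cc[n:6]cc1`. As drawn, the step is an acyl transfer from an acyl pyridinium ion to an alcohol, with a carboxylate taking the proton.

On the left, O1 is the oxygen of a hydroxyl group on a secondary carbon of the substrate, and it carries H1. That carbon bears an ethyl group, and the next carbon of the chain bears a methyl group. The substrate also carries a hydroxyl group on its six-membered ring, and on the right that group stands unchanged. C5 is the carbonyl carbon of the acetyl dimethylaminopyridinium: it bears a methyl group and a carbonyl oxygen, and it is bonded to N6, the ring nitrogen with the formal positive charge. The dimethylamino group stands across the ring from N6. O2 is an oxygen of the isobutyrate, which has the formal negative charge.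

Now compare the two sides. O1-C5 forms and H1-O2 forms, while C5-N6 breaks and O1-H1 breaks. On the right, O1 bears the acetyl group, O2 bears the former H1, and N6 is a neutral ring nitrogen. Two atoms stand between partners here: H1 between O1 and O2, and C5 between O1 and N6. Where does each of them stand at the transition state?

Look at H1. The hydroxyl group on the left has O1-H1 of length 0.99 Å in the path's first minimum. The saddle point has O1-H1 of length 1.38 Å at the saddle and H1-O2 at 1.08 Å at the saddle point. The acid group on the right shows H1-O2 measuring 0.98 Å at the path's product end.

Now C5. The acetyl dimethylaminopyridinium has C5-N6 of length 1.45 Å in the path's first minimum. In the saddle point the calculation returns C5-N6 measuring 1.54 Å in the transition state and O1-C5 at 1.83 Å at the saddle. The acetyl group on the right shows O1-C5 at 1.36 Å in the path's last minimum.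

What do bond orders add to these lengths? For that question, the bond orders are Wiberg's, computed with GFN2-xTB. Around H1, the optimised structure has a bond order of 0.22 for O1-H1 in the transition state and a bond order of 0.61 for H1-O2. Around C5, it has a bond order of 0.79 for C5-N6 and a bond order of 0.45 for O1-C5.

That leaves the energy. How high is the barrier, and where does the step end? A neural network potential named OrbMol v2 produced both energies and geometries. The potential was built to copy ωB97M-V with def2-TZVPD. A small network taught on like steps at the potential's target DFT level adjusted the electronic energies and left the geometries unchanged. A note for the energies: the zero is the reactant-side minimum, in gas-phase electronic energy; in that minimum the molecules form a single complex. This step has a 21.7 kcal/mol barrier. It closes with an energy change of -7.0 kcal/mol from the first minimum to the last, with the products together as one complex. The start is one located arrangement of the partners, in one conformer, which need not be the lowest. Electronic energies hold no zero-point energy, while a hydrogen moves in this step. The path ends with the pyridine off the carbon, and a shallow adduct in between cannot be ruled out at the reference level.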